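`CC(C)/[CH:7]=[S+:5]/[O-:1].C/[CH:8]=[CH:2]/OC(F)(F)F>>CC(C)[C@@H:7]1[S:5][O:1][C@@H:2](OC(F)(F)F)[C@@H:8]1C`

`CC(C)/[CH:7]=[S+:5]/[O-:1].C/[CH:8]=[CH:2]/C>>CC(C)[C@@H:7]1[S:5][O:1][C@@H:2](C)[C@@H:8]1C`

Each of the two reactions drawn here, read from left to right, is a 1,3-dipolar cycloaddition of a sulfine (a thiocarbonyl oxide) to an alkene.

The single change between the two structures is the group on C2: the trifluoromethoxy member carries a trifluoromethoxy group there, bonded through its oxygen atom, and the methyl member carries a methyl group. C2 is itself a reacting atom, one that gains a bond in the reaction. The sulfine is the same molecule in both members. Its C7 bears an isopropyl group and one hydrogen and is doubly bonded to S5, which carries a formal positive charge; S5 is singly bonded to O1, which carries a formal negative charge. The alkene has its double bond between C8 and C2, and C8 bears a methyl group in both members. The alkene of the methyl member is a butene. In both reactions two bonds form: C7-C8 forms between the carbon end of the sulfine and C8, and O1-C2 forms between its oxygen end and C2. C7-S5 drops to a single bond, and C8-C2 drops to a single bond. Each product is a neutral five-membered ring of S5, O1, C2, C8 and C7, with the isopropyl group on C7, a methyl group on C8 and the member's own group on C2.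

A gap is called only where it is larger than 1.0 kcal/mol; no structure is optimised anew in the solvent model: the geometries are the gas-phase ones; either member's barrier starts from the separated molecules; the barriers are told in electronic energy, all of them at B3LYP-D3(BJ)/def2-SVP. The barriers in the gas phase are 7.5 kcal/mol for the trifluoromethoxy member and 8.7 kcal/mol for the methyl member; between the two lies a gap of 1.2 kcal/mol, the trifluoromethoxy member being the lower. The trifluoromethoxy member comes to a barrier of 9.7 kcal/mol in a conductor-like polarizable continuum model of acetonitrile, the methyl member to one of 10.5 kcal/mol; at 0.8 kcal/mol apart the two are too close to call. Between the gas phase and the conductor-like model of acetonitrile the two barriers move by +2.2 kcal/mol (the trifluoromethoxy member) and +1.8 kcal/mol (the methyl member); the methyl member's barrier less the trifluoromethoxy member's makes a gap of +1.2 kcal/mol before the change and of +0.8 kcal/mol after, a move of 0.4 kcal/mol. With 436 pairs of 356 reactions of this class counted, the same change of medium moves a barrier by 2.2 kcal/mol in the median and a pair's gap by 0.7 kcal/mol, sizes without sign; eight of ten gaps move by 1.1 kcal/mol or less; counted over the 297 pairs whose gap is called in the gas phase: the same order in the conductor-like model of acetonitrile in 252, the other order in none, too close to call in 45; this pair is one of those counted. With a further pair of the class in view, what the gap is in the gas phase serves as the estimate in the conductor-like model of acetonitrile, and 1.1 kcal/mol is what eight of ten keep within; a single barrier is another matter: its median move, 2.2 kcal/mol, is at least twice the gap's, 0.7 kcal/mol; how true the continuum model is lies outside these numbers. This pair's gap moves by 0.4 kcal/mol, within the 1.1 kcal/mol that eight of ten keep; and the order that is called in the gas phase cannot be called in the conductor-like model of acetonitrile.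

How often such an estimate holds was counted on some computed cases of the class; for further cases it may hold less often.

Oxidised sulfur needs a larger basis than def2-SVP. B3LYP-D3(BJ)/def2-SVP puts the gas-phase barriers too low: on the same geometries ωB97M-V/def2-TZVP gives 19.1 kcal/mol for the trifluoromethoxy member and 19.7 kcal/mol for the methyl member.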